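`C/[C:4]([CH-:7][N+:8]#[C:6]c1ccc(Br)cc1)=[N:3]\C1CC1`

Only one group differs between the two substrates: the group on C6 is 4-bromophenyl in `C/[C:4]([CH-:7][N+:8]#[C:6]c1ccc(Br)cc1)=[N:3]\C1CC1` and 1,3-dioxolan-2-yl in `C/[C:4]([CH-:7][N+:8]#[C:6]C1OCCO1)=[N:3]\C1CC1`. Everything else, the cyclopropyl group on N3 and the methyl group on C4 included, is common to both. In the 4-bromophenyl member C6 is bonded to a carbon of the benzene ring, and in the 1,3-dioxolan-2-yl member to the carbon that lies between the two ring oxygens. The step is drawn for the 4-bromophenyl member as `C/[C:4]([CH-:7][N+:8]#[C:6]c1ccc(Br)cc1)=[N:3]\C1CC1>>C[c:4]1[cH:7][n:8][c:6](-c2ccc(Br)cc2)[n:3]1C1CC1`, and the 1,3-dioxolan-2-yl member carries the same labels on its reacting atoms.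

One bond forms, C6-N3, and it closes the ring. In the reactant C6 is triple-bonded to N8, C4 is double-bonded to N3, C7 bears a formal negative charge and N8 a formal positive charge; in the product all five of these atoms belong to the ring. The varied group stands directly on C6, an atom that gains a bond.

How high is the barrier in each member? How far has C6-N3 come at each transition state, what charge sits on C6 there, and where does the step end?

Energies are given in electronic energy at ωB97M-V/def2-TZVP//B3LYP-D3(BJ)/def2-SVP in the gas phase and a barrier is counted from the reactant at its lowest located minimum, unless something else is named. For the ring closure, from the 1,3-dioxolan-2-yl member to the 4-bromophenyl member the barrier in electronic energy above the reactant at its lowest located minimum at ωB97M-V/def2-TZVP//B3LYP-D3(BJ)/def2-SVP in the gas phase goes down by 3.8 kcal/mol, from 4.7 kcal/mol to 0.9 kcal/mol.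

Now the two transition states. For these, bond orders are Wiberg bond orders in the IAO basis and charges are IAO charges, at B3LYP-D3(BJ)/def2-SVP. On the position along the path, the transition state is early in both members. For the new bond and the nitrogen that receives it, the two members are about the same in the share of its change in bond order that C6-N3 has made and the charge on N3, all at the transition state. The next place to look is the atom that bears the varied group. At C6 itself, the charge on C6 at the transition state of the 1,3-dioxolan-2-yl member, 0.01 e, is more negative than that at the transition state of the 4-bromophenyl member, 0.05 e.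

Where does each path end? The reaction energy in electronic energy between the reactant and the product, each at its lowest located minimum at ωB97M-V/def2-TZVP//B3LYP-D3(BJ)/def2-SVP in the gas phase for the 1,3-dioxolan-2-yl member, -65.3 kcal/mol, and that for the 4-bromophenyl member, -65.6 kcal/mol, are about the same.

For the two barriers, one further comparison remains, in which the barrier in electronic energy above the reactant at its lowest located minimum at B3LYP-D3(BJ)/def2-SVP in the gas phase for the 1,3-dioxolan-2-yl member, 4.4 kcal/mol, is higher than that for the 4-bromophenyl member, 1.8 kcal/mol.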